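In `O=C(C(F)(F)F)[C:2]#[N+:3][S-:5].C1C[C:8](=[O:9])CCO1>>O=C(C(F)(F)F)[C:2]1=[N:3][S:5][O:9][C:8]12CCOCC2`, a carbonyl group stands on C2, and the carbon of that carbonyl group bears a trifluoromethyl group. C2 is drawn with a triple bond to N3, which carries a formal positive charge; S5 is bonded to N3 alone and carries a formal negative charge. The other molecule is a ketone in a six-membered ring: C8 is the carbonyl carbon and O9 its oxygen. C8 has a methylene group on each side, and the ring oxygen stands opposite C8. As drawn, from left to right, this step is a 1,3-dipolar cycloaddition of a nitrile sulfide to a carbonyl group. This way round is one of two ways in which these two partners could add; calculation alone does not settle which way such partners take in an experiment. Two bonds form: C2-C8 joins the carbon of the triple bond to the carbonyl carbon of the ketone, and S5-O9 joins the sulfur to the oxygen of that carbonyl group. C8-O9 drops to a single bond, and C2-N3, triple on the left of the arrow, is drawn double on the right. The product has a new five-membered ring of C2, N3, S5, O9 and C8, and the formal charges on N3 and S5 are gone. C8 now bears four single bonds, to C2, O9 and the two methylene groups, and is the spiro atom shared by the new ring and the six-membered ring. C2 bears the carbonyl group, the double bond to N3 and the new bond to C8, while S5 has single bonds to N3 and O9. On geometries from B3LYP-D3(BJ)/def2-SVP throughout: electronic energies in the gas phase, with barriers from the separated molecules. This step's barrier reads 19.3 kcal/mol at M06-2X/def2-TZVP and 17.0 kcal/mol at ωB97M-V/def2-TZVP, a move by -2.3 kcal/mol. In its class the 52 steps computed alike have a median move of -1.9 kcal/mol; eight of ten of those steps lie between -2.4 kcal/mol and -1.4 kcal/mol: this step lies inside that span. For a next step of this class computed alike, add the class's median to its barrier at M06-2X/def2-TZVP and allow 0.5 kcal/mol either way for the barrier at ωB97M-V/def2-TZVP: of the steps counted, eight of ten or more bear that out. Left as they are, this step's two barriers are 2.3 kcal/mol apart; once the median is added the distance is 0.4 kcal/mol (the sum: 17.4 kcal/mol): within the allowance. The 52 steps counted do not include this step.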